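`C[C:8](=[CH2:5])[CH-:2][N+:9]#[C:1]c1ccc(C(F)(F)F)cc1`

C1-C5 is the bond to make in `C[C:8](=[CH2:5])[CH-:2][N+:9]#[C:1]c1ccc(C(F)(F)F)cc1>>C[C:8]1=[CH:2][N:9]=[C:1](c2ccc(C(F)(F)F)cc2)[CH2:5]1`. Nothing is drawn as breaking outright; the rest is a reshuffling of the bonds already there. C2-C8 rises to a double bond, C8-C5 drops to a single bond, and C1-N9 goes from triple to double as drawn. As drawn, from left to right, this step is a 1,5-electrocyclisation of a C-vinyl nitrile ylide. The two ends that have to meet are a methylene end, C5, and C1, the carbon that carries the para-trifluoromethylphenyl ring. C8 carries a methyl group, and C2 carries one hydrogen. The drawing has a formal minus charge on C2 and a formal plus charge on N9. The product is a neutral five-membered ring.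

Open questions: how far has the new bond come at the transition state? Do the other bonds keep pace with it? Does charge move onto or off the two closing ends? Does the path pass through an intermediate on the way? How high is the climb, and where does the step end?

Bond orders are Wiberg bond orders in the IAO basis and charges are IAO charges, at B3LYP-D3(BJ)/def2-SVP. Take the new bond. The optimised saddle point has C1-C5 at 2.45 Å at the transition state, and the finished ring has C1-C5 at 1.51 Å at the product end of the path. In bond order, the calculation has C1-C5 with a bond order of 0.31 at the transition state, and C1-C5 has made 25% of its change in bond order. At the transition state the other bonds show C2-C8 with a bond order of 1.29, C8-C5 with a bond order of 1.56 and C1-N9 with a bond order of 1.86. C2-N9, drawn single on both sides, stands at C2-N9 with a bond order of 1.42. On the closing ends, the calculation places a charge of -0.04 e on C1 at the reactant end of the path and a charge of 0.03 e on C1 at the transition state. For the methylene end, it places a charge of -0.32 e on C5 at the reactant end of the path and a charge of -0.34 e on C5 at the transition state.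

Where does that leave the transition state between the two ends of the path? The saddle point is early. As for intermediates, the path runs in one stage.

Now the height. Unless something else is named, an energy here is an electronic energy at ωB97M-V/def2-TZVP on geometries from B3LYP-D3(BJ)/def2-SVP in the gas phase, and a barrier is counted from the minimum at the reactant end of the path. The climb comes out as a barrier of 9.3 kcal/mol in electronic energy above the minimum at the reactant end of the path at ωB97M-V/def2-TZVP//B3LYP-D3(BJ)/def2-SVP in the gas phase. Does the medium move it? Going from the gas phase to the SMD (solvation model based on density) continuum model of acetonitrile at B3LYP-D3(BJ)/def2-SVP, in electronic energy, moves the barrier, counted from the reactant at its lowest located minimum, by 0.2 kcal/mol, which counts as about the same. Last, the end of the step: the closed ring comes with a -52.2 kcal/mol reaction energy in electronic energy between the minima at the two ends of the path at ωB97M-V/def2-TZVP//B3LYP-D3(BJ)/def2-SVP in the gas phase.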